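Which bonds change in the reaction `c1ccc(-[c:3]2nc[cH:2][n:6][n:8]2)cc1.c1csc([C:7]#[CH:4])c1>>c1ccc(-[c:3]2nc[cH:2][cH:4][c:7]2-c2cccs2)cc1.[N:6]#[N:8]`, and what barrier does the step have? C3-C7 and C2-C4 have to form, and C3-N8 and N6-C2 have to break. As drawn, from left to right, this step is a Diels-Alder reaction of a triazine or pyridazine with an alkyne in which dinitrogen leaves in the same kinetic step. From the saddle point the path followed at this level leads down to the aromatic ring and dinitrogen and passes the bicyclic adduct's geometry without stopping at a minimum. The triazine `c1ccc(-[c:3]2nc[cH:2][n:6][n:8]2)cc1` is a six-membered ring of three carbons and three nitrogens. C3 bears a phenyl group and stands between N8 and the third ring nitrogen, which carries no label. N8 is bonded to N6, and N6 to C2, which places C3 and C2 opposite each other in the ring. C2 bears a hydrogen, and its other ring neighbour is an unlabelled carbon that also bears a hydrogen. The alkyne `[CH:4]#[C:7]c1cccs1` has a triple bond between C7 and C4. C4 bears a hydrogen, and C7 bears a thiophene ring, joined through the ring carbon next to the sulfur atom. The product `c1ccc(-[c:3]2nc[cH:2][cH:4][c:7]2-c2cccs2)cc1` has a new six-membered ring with a single nitrogen, a pyridine ring. In it C3 bears the phenyl group, its neighbour C7 bears the thiophene ring, and C4 and C2, now bonded neighbours, each bear a hydrogen. C7-C4 is a ring bond there. N8 and N6 leave as `N#N`, the dinitrogen molecule, with a triple bond between the two atoms. On geometries from B3LYP-D3(BJ)/def2-SVP throughout: electronic energies in the gas phase, with barriers from the separated molecules. The barrier of this step: 13.9 kcal/mol at B3LYP-D3(BJ)/def2-SVP; 23.6 kcal/mol at ωB97M-V/def2-TZVP; the move, +9.7 kcal/mol. Computed alike, 296 steps of its class show a median move of +4.1 kcal/mol; eight of ten of those steps lie between +3.0 kcal/mol and +6.4 kcal/mol: this step lies over the upper end of that span. The ωB97M-V/def2-TZVP barrier of a next step computed alike is estimated from its B3LYP-D3(BJ)/def2-SVP barrier by adding the class's median, and 2.3 kcal/mol is the allowance: for eight of ten or more of the counted steps the allowance was enough. With nothing added this step's barriers at B3LYP-D3(BJ)/def2-SVP and at ωB97M-V/def2-TZVP lie 9.7 kcal/mol apart; the median puts the sum at 18.0 kcal/mol, a distance of 5.6 kcal/mol: outside the allowance. The 296 steps counted include this step.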